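Ring of atoms where the bonds change: read it off the drawing, `C/[N:9]=[N+:8](\C)[N-:2]C(=O)C(F)(F)F.C1CC1[CH:5]=[CH2:7]>>C[N:9]1[N:8](C)[N:2](C(=O)C(F)(F)F)[C@H:5](C2CC2)[CH2:7]1`. At the transition state the reacting atoms N9, N8, N2, C5 and C7 form a ring of five atoms, and the shape is endo. Now the partners, one at a time. The nitrogen partner is `C/[N:9]=[N+:8](\C)[N-:2]C(=O)C(F)(F)F`, a chain of three nitrogens running N9, N8, N2. N9 carries a methyl group and is double-bonded to N8. N8 carries a second methyl group and the formal plus charge. N2 carries the formal minus charge and the trifluoroacetyl group, joined through its carbonyl carbon. One plus and one minus, so the molecule as a whole is neutral. The other partner is `[CH2:7]=[CH:5]C1CC1`, an alkene with a cyclopropyl group on one end. C5 is the alkene carbon with that group and one hydrogen; C7 is the methylene end.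

Which ends meet? The chain has N9 and N2 as its outer atoms, and the alkene has C5 and C7. The labels pair N9 with C7 and N2 with C5, so the methyl-bearing end of the chain takes the methylene end of the alkene, and the acylated nitrogen takes the carbon with the cyclopropyl group. N9-C7 forms and N2-C5 forms in the same step: two new bonds. N9-N8 drops to a single bond, and C7-C5 drops to a single bond.

Nothing leaves: every atom of both partners ends up in `C[N:9]1[CH2:7][C@@H:5](C2CC2)[N:2](C(=O)C(F)(F)F)[N:8]1C`. That product is a saturated five-membered ring of three nitrogens and two carbons. Walking round it: N9, N8, N2, C5, C7, back to N9. N8 now has three single bonds, to N9, to N2 and to its methyl group, and the formal charges on N8 and N2 are gone. Each methyl group stays on its nitrogen, the trifluoroacetyl group stays on N2, and the three-membered carbon ring stays intact on C5, which is now a stereocentre, drawn with one configuration.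

No structure was relaxed in a solvent: each number there rests on single points at the gas-phase geometries and is set against the gas phase; energies are electronic, at B3LYP-D3(BJ)/def2-SVP, the barrier counted from the complex of the two partners; 0.5 kcal/mol or less counts as about the same. For this step the calculation gives a barrier of 12.8 kcal/mol in the gas phase. With the conductor-like model, acetonitrile raises the barrier by 1.0 kcal/mol; toluene raises it by 0.5 kcal/mol: the second counts as about the same as in the gas phase. With SMD, acetonitrile raises the barrier by 1.1 kcal/mol; toluene raises it by 0.1 kcal/mol: the second counts as about the same as in the gas phase. The conductor-like model and SMD lie within 0.5 kcal/mol of each other in the barrier, for each solvent. By charge is meant the IAO charge. The labelled atoms are N9, N8 and N2 of the nitrogen chain and C5 and C7 of the alkene: at them N9-C7 and N2-C5 form, N9-N8 drops to a single bond, as does C7-C5, and N8-N2, drawn single on both sides, also changes in its computed bond order. At the transition state the labelled atoms bear 0.34 e less charge, signs aside, than at the reactant end of the path. Take 100 steps computed alike whose labelled atoms bear over 0.10 e less charge, signs aside, at the transition state: acetonitrile in the conductor-like model lowers the barrier in 31 of them, leaves it about the same in 35 and raises it in 34; this step is among the 34 with the higher barrier; in SMD acetonitrile raises this step's barrier.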